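Here is your reaction, and you begin by reading the groups on and next to its reacting atoms: `CC(C)([N+](=O)[O-])[C:8]#[CH:3].C[S:6][OH:5]>>CC(C)([N+](=O)[O-])[C:8](=[CH2:3])[S@@:6](C)=[O:5]`. As drawn, from left to right, this step is a syn addition of a sulfenic acid to an alkyne over five centres, giving the vinyl sulfoxide.

What sits at the two alkyne carbons? C3 carries one hydrogen beside its triple bond to C8, while C8 carries a carbon that bears two methyl groups and a nitro group. And what sits in the acid? S6 carries a methyl group and O5, and O5 carries H5.

Now turn to the right-hand side, where you find one molecule. Which bonds are new there? C3-H5 and C8-S6 are the two new bonds, and O5-H5 is gone: H5 passes from O5 to C3. What does that make of the alkyne carbons? C3 is now a methylene end with two hydrogens, and C3-C8 is drawn as a double bond. C8 carries S6 and the carbon with the nitro group. And the sulfur? S6 carries its methyl group and a double bond to O5, and you see it drawn with a defined configuration.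

Electronic energies in the gas phase are used throughout; reaction energies are differences between the separate, relaxed molecules of the two sides; the two levels differ in how the energy is computed, not in the structures: the geometries are those of B3LYP-D3(BJ)/def2-SVP. The reaction energy of this step is -28.5 kcal/mol at B3LYP-D3(BJ)/def2-SVP, -32.1 kcal/mol at ωB97M-V/def2-TZVP, a shift of -3.6 kcal/mol. Within the class, over 289 counted steps, the median shift is -4.4 kcal/mol and eight of ten fall between -5.1 kcal/mol and -2.8 kcal/mol; among those counted, this step lies inside that span. For a further step of this class, the class's rule gives that step's reaction energy at ωB97M-V/def2-TZVP as the one at B3LYP-D3(BJ)/def2-SVP less 4.4 kcal/mol, with a margin of 1.6 kcal/mol (how far that span reaches from its median); what the margin covers is the shift's spread among the counted steps, not the error of either level. This step by the rule: -28.5 kcal/mol less 4.4 kcal/mol comes to -32.9 kcal/mol, against -32.1 kcal/mol at ωB97M-V/def2-TZVP, 0.8 kcal/mol away, inside the margin.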